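Next to the reacting atoms in `COC(=O)[C:2]1=[C:3](C=O)[C@@H:7]2CC[C@H:1]1[C:8]2=[O:9]>>COC(=O)[C:2]1=[CH:1]CC[CH:7]=[C:3]1C=O.[C-:8]#[O+:9]` stand a methyl ester group on C2 and a formyl group on C3, the two ends of a carbon-carbon double bond. The step drawn here, read from left to right, is a cheletropic loss of carbon monoxide from a cyclic ketone to a diene. The reactant `COC(=O)[C:2]1=[C:3](C=O)[C@@H:7]2CC[C@H:1]1[C:8]2=[O:9]` is bicyclic: a six-membered carbon ring spanned by a one-carbon bridge. That bridge is the ketone carbon C8, double-bonded to O9 and attached to the bridgehead carbons C1 and C7. Each bridgehead carries one hydrogen and is a stereocentre as drawn; C1 is bonded to C2, C7 is bonded to C3, and a chain of two methylene carbons also joins C1 and C7. The two bonds that break are C7-C8 and C1-C8, and the drawing shows no new connection between atoms. C7-C3 rises to a double bond, C2-C1 rises to a double bond, and C3-C2 drops to a single bond. The product side holds two molecules. One is the diene `COC(=O)[C:2]1=[CH:1]CC[CH:7]=[C:3]1C=O`, a six-membered ring with C1 and C7 as the ends of the diene and C2 and C3 as its inner carbons. The other is carbon monoxide `[C-:8]#[O+:9]`, with C8-O9 drawn as a triple bond, a formal negative charge on C8 and a formal positive charge on O9. One set of geometries, optimised at B3LYP-D3(BJ)/def2-SVP, serves both levels; reaction energies are differences between the separate, relaxed molecules of the two sides; the comparison is of electronic energies in the gas phase. The reaction energy of this step is 8.0 kcal/mol at B3LYP/def2-SVP, 12.1 kcal/mol at B3LYP-D3(BJ)/def2-SVP; the shift is +4.1 kcal/mol. Over 454 counted steps of this class, the shift has its median at +3.7 kcal/mol; +2.7 kcal/mol to +4.2 kcal/mol holds eight of ten; among those counted, this step lies inside that span. For a further step in this class, its reaction energy at B3LYP/def2-SVP plus 3.7 kcal/mol stands for the one at B3LYP-D3(BJ)/def2-SVP, usually to within 1.0 kcal/mol (how far the span above reaches from its median); such a margin covers the move from one level to the other and says nothing of the error left at the second. Worked on this step, 8.0 kcal/mol plus 3.7 kcal/mol makes 11.7 kcal/mol; the value computed at B3LYP-D3(BJ)/def2-SVP is 12.1 kcal/mol, a gap of 0.4 kcal/mol, inside the margin.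

How often such an estimate holds was counted on some computed cases of the class; for further cases it may hold less often.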